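`CC[C:2]1=[C:1](C(=O)OC)[C:7](=[O:8])[C:10](=[O:4])[N:6]1C>>CC/[C:2]([C:1](C(=O)OC)=[C:7]=[O:8])=[N:6]\C.[C-:10]#[O+:4]`

`COC(=O)[C:1]1=[C:2](C(F)(F)F)[N:6](C)[C:10](=[O:4])[C:7]1=O>>COC(=O)[C:1](/[C:2](C(F)(F)F)=[N:6]/C)=[C:7]=O.[C-:10]#[O+:4]`

As drawn, from left to right, either reaction is a loss of carbon monoxide from a pyrrole-2,3-dione to an imidoylketene.

Common to the ethyl member and the trifluoromethyl member is a five-membered ring in the reactant, made up of one nitrogen and four carbon atoms. N6 carries a methyl group and is bonded to C2 and C10. C2 and C1 share the carbon-carbon double bond of the ring, and C1 bears the methyl ester group. C7 is a ketone carbon, bonded to C1 and C10, and C10 is the amide carbonyl carbon, bearing O4. In both members two bonds break, N6-C10 and C10-C7, and no bond forms. C10 departs with O4 as carbon monoxide, and the ring is opened. N6-C2 rises to a double bond, C1-C2 drops to a single bond, C7-C1 rises to a double bond, and C10-O4 rises to a triple bond. The one group that is changed sits on C2: an ethyl group in the ethyl member, a trifluoromethyl group in the trifluoromethyl member. No bond at C2 breaks, but C2 is an atom whose two ring bonds change order, and it stands next to N6, where a bond breaks. The second product is the open-chain imidoylketene. In it, C1 and C7 are the ketene carbons, with the ester group on C1. C2 is the imine carbon, bearing the varied group, and N6 retains its methyl group.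

The numbers compared are electronic energies in the gas phase; which barrier is the lower is said only for gaps over 1.0 kcal/mol; no structure is optimised anew for either level: the geometries are those of B3LYP-D3(BJ)/def2-SVP; a barrier means, for both members, the height above the reactant at its lowest located minimum.

At B3LYP-D3(BJ)/def2-SVP the barrier is 48.4 kcal/mol for the ethyl member and 43.3 kcal/mol for the trifluoromethyl member: the two lie 5.1 kcal/mol apart, and the trifluoromethyl member has the lower barrier.

For the ethyl member the barrier at B3LYP-D3(BJ)/def2-TZVP is 43.8 kcal/mol, for the trifluoromethyl member it is 38.6 kcal/mol, a gap of 5.2 kcal/mol with the trifluoromethyl member as the lower.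

From B3LYP-D3(BJ)/def2-SVP to B3LYP-D3(BJ)/def2-TZVP the ethyl member's barrier moves by -4.6 kcal/mol and the trifluoromethyl member's by -4.7 kcal/mol; the gap between the two, counted as the trifluoromethyl member's barrier less the ethyl member's, changes from -5.1 kcal/mol to -5.2 kcal/mol, by 0.1 kcal/mol.

With 202 pairs of 139 reactions of this class counted, the sizes of the moves have these medians: 5.1 kcal/mol for a barrier, 0.3 kcal/mol for a gap; for eight of ten gaps the move is 0.5 kcal/mol or less; of the 139 pairs whose gap is called at B3LYP-D3(BJ)/def2-SVP, the order is kept at B3LYP-D3(BJ)/def2-TZVP by 126, turned round by none and too close to call for 13; this pair is among those counted.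

Turning to a further pair of the class, take the gap at B3LYP-D3(BJ)/def2-SVP as the estimate of the gap at B3LYP-D3(BJ)/def2-TZVP, usually to within 0.5 kcal/mol; against a gap's 0.3 kcal/mol, a barrier's own median move is 5.1 kcal/mol: twice as much or more; what is counted is how the change of level carries through a pair, not the error of either level.

This pair's gap moves by 0.1 kcal/mol, within the 0.5 kcal/mol that eight of ten keep; the order of the two holds, with the trifluoromethyl member the lower at B3LYP-D3(BJ)/def2-SVP as at B3LYP-D3(BJ)/def2-TZVP.

How often such an estimate holds was counted on some computed cases of the class; for further cases it may hold less often.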